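In `C1CC1[N+:9](=[CH2:1])[O-:4].C[C:5](C)=[CH:3]CC#N>>C[C:5]1(C)[CH2:1][N:9](C2CC2)[O:4][C@H:3]1CC#N` I have to make C1-C5 and O4-C3. C1-N9 drops to a single bond. C5-C3 drops to a single bond. No bond breaks as drawn. N9-O4 is drawn single on both sides, and I will ask about it at the saddle point. The product has a ring of five atoms.

The step drawn here, read from left to right, is a 1,3-dipolar cycloaddition of a nitrone to an alkene.

Partner A is `[CH2:1]=[N+:9]([O-:4])C1CC1`, which bears C1, O4 and N9, and partner B is `C[C:5](C)=[CH:3]CC#N`, which bears C3 and C5. Now the neighbours of the reacting atoms. C1 is a methylene end. N9 carries the cyclopropyl ring and the formal positive charge. O4 carries the formal negative charge. On the alkene, C5 carries two methyl groups. C3 carries one hydrogen and the cyanomethyl group. So C1 has to reach the dimethyl carbon, and O4 has to reach the carbon with the cyanomethyl group.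

My questions are plain. How long are the new bonds at the transition state? How far has each come? Where between reactant and product does that structure lie? How high is the barrier, and where does the step end?

I start with the geometry. The calculated transition state is the exo one, with the reacting atoms in a ring of five. The optimised structure has lengths of 2.10 Å for C1-C5 and 2.13 Å for O4-C3 at the transition state. I set these beside the product, which has a C1-C5 distance of 1.56 Å at the product end of the path and an O4-C3 distance of 1.44 Å.

Next, how far has each bond come? Here the bond orders are of Wiberg's kind, in the IAO basis and the charges are IAO charges, at B3LYP-D3(BJ)/def2-SVP. At the saddle point I read a C1-C5 bond order of 0.44 at the transition state and an O4-C3 bond order of 0.34. C1-C5 has made 46% of its change in bond order, and O4-C3 has made 37% of its change in bond order. The two forming bonds have made 41% of their change in bond order on average. The old bonds carry a C1-N9 bond order of 1.32, a C5-C3 bond order of 1.43 and an N9-O4 bond order of 1.21.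

Where does that place the structure? This is a central transition state. How many stages does the path have? The path has a single stage. What motion carries the atoms across? The structure has a single imaginary frequency of 403i cm-1, and of the stretching of the two forming bonds in the imaginary mode, C1-C5 makes up 67%.

Which partner gives electrons? I begin with the orbitals. The gap from the HOMO of partner B to the LUMO of partner A at B3LYP-D3(BJ)/def2-SVP, 6.4 eV, is larger than the gap from the HOMO of partner A to the LUMO of partner B at B3LYP-D3(BJ)/def2-SVP, 6.0 eV. O4 sits on partner A, so I take its charge at both points. I set O4 with a charge of -0.52 e at the reactant end of the path beside O4 with a charge of -0.45 e at the transition state. C3 sits on partner B. There I set C3 with a charge of -0.16 e at the reactant end of the path beside C3 with a charge of -0.07 e at the transition state.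

Now the height. What follows is electronic energy at ωB97M-V/def2-TZVP on geometries from B3LYP-D3(BJ)/def2-SVP in the gas phase, with each barrier counted from the separated molecules, wherever nothing else is named. The climb comes out as a barrier of 13.3 kcal/mol in electronic energy above the separated molecules at ωB97M-V/def2-TZVP//B3LYP-D3(BJ)/def2-SVP in the gas phase. The step ends with a -36.0 kcal/mol reaction energy in electronic energy between the separate, relaxed molecules of the two sides at ωB97M-V/def2-TZVP//B3LYP-D3(BJ)/def2-SVP in the gas phase.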